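Five atoms make up the ring in which the bonds change, and the reaction as drawn shows them: `CC(C)/[CH:7]=[S+:2]/[O-:3].C/[CH:5]=[CH:1]\OC(F)(F)F>>CC(C)[C@@H:7]1[S:2][O:3][C@@H:5](C)[C@H:1]1OC(F)(F)F`.

As drawn, from left to right, this step is a 1,3-dipolar cycloaddition of a sulfine (a thiocarbonyl oxide) to an alkene.

Which atoms are they? C7 carries the isopropyl group and is doubly bonded to S2. S2 bears the positive charge and is joined to O3, which bears the negative charge. In the other partner, C1 carries the trifluoromethoxy group, C5 carries a methyl group, and the two are doubly bonded. Two bonds form, C7-C1 and O3-C5. C7-S2 drops to a single bond, and C1-C5 drops to a single bond. With the methyl group as the reference, the transition state of this path is exo.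

How high is the saddle point between these structures? Energies are given in electronic energy at ωB97M-V/def2-TZVP//B3LYP-D3(BJ)/def2-SVP in the gas phase, unless something else is named, and a barrier is counted from the separated molecules. For this step the calculation arrives at a barrier of 20.3 kcal/mol in electronic energy above the separated molecules at ωB97M-V/def2-TZVP//B3LYP-D3(BJ)/def2-SVP in the gas phase.

Where else can that count begin? The same saddle point carries a barrier of 26.1 kcal/mol in electronic energy above the complex of the two partners at ωB97M-V/def2-TZVP//B3LYP-D3(BJ)/def2-SVP in the gas phase.

How far apart do the two zeros lie on the level that produced the geometries? Counted from the complex of the two partners the barrier in electronic energy at B3LYP-D3(BJ)/def2-SVP in the gas phase is 9.9 kcal/mol higher than counted from the separated molecules. One caution: in a basis of this size each partner borrows the other's basis functions once the two are close, which lowers the complex and the transition state by a few kcal/mol against the separated molecules (basis-set superposition).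

What happens to the number when the geometries stay fixed and the level of theory changes? On the geometries optimised at B3LYP-D3(BJ)/def2-SVP, the saddle point's and those of the minima on both sides, the barrier in electronic energy above the separated molecules in the gas phase comes to 9.0 kcal/mol at B3LYP-D3(BJ)/def2-SVP, 19.3 kcal/mol at B3LYP/6-31G(d), 9.6 kcal/mol at B3LYP-D3(BJ)/6-31G(d), 14.0 kcal/mol at ωB97X-D/def2-SVP and 20.3 kcal/mol at ωB97M-V/def2-TZVP.

How does each of these levels stand against the level of the geometries? To begin, going from B3LYP-D3(BJ)/def2-SVP to B3LYP/6-31G(d)//B3LYP-D3(BJ)/def2-SVP, in electronic energy in the gas phase, raises the barrier, counted from the separated molecules, by 10.3 kcal/mol. Next, going from B3LYP-D3(BJ)/def2-SVP to B3LYP-D3(BJ)/6-31G(d)//B3LYP-D3(BJ)/def2-SVP, in electronic energy in the gas phase, moves the barrier, counted from the separated molecules, by 0.6 kcal/mol, which counts as about the same. For the third comparison, going from B3LYP-D3(BJ)/def2-SVP to ωB97X-D/def2-SVP//B3LYP-D3(BJ)/def2-SVP, in electronic energy in the gas phase, raises the barrier, counted from the separated molecules, by 4.9 kcal/mol.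

Does a surrounding solvent move the barrier? Going from the gas phase to a conductor-like polarizable continuum model of acetonitrile at B3LYP-D3(BJ)/def2-SVP, in electronic energy, raises the barrier, counted from the separated molecules, by 2.6 kcal/mol, and going from the gas phase to the SMD (solvation model based on density) continuum model of acetonitrile at B3LYP-D3(BJ)/def2-SVP, in electronic energy, raises the barrier, counted from the separated molecules, by 2.0 kcal/mol. With the second solvent, going from the gas phase to a conductor-like polarizable continuum model of toluene at B3LYP-D3(BJ)/def2-SVP, in electronic energy, raises the barrier, counted from the separated molecules, by 1.4 kcal/mol, and going from the gas phase to the SMD (solvation model based on density) continuum model of toluene at B3LYP-D3(BJ)/def2-SVP, in electronic energy, raises the barrier, counted from the separated molecules, by 1.5 kcal/mol.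

Where does the step lead? It ends in the five-membered ring of `CC(C)[C@@H:7]1[S:2][O:3][C@@H:5](C)[C@H:1]1OC(F)(F)F`, with C7-C1 and O3-C5 as its new bonds. The step has a reaction energy of -35.6 kcal/mol in electronic energy between the minima at the two ends of the path at B3LYP-D3(BJ)/def2-SVP in the gas phase. The path shows a reaction energy of -31.7 kcal/mol in electronic energy between the minima at the two ends of the path at ωB97M-V/def2-TZVP//B3LYP-D3(BJ)/def2-SVP in the gas phase.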